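Student: My ring ketone loses carbon monoxide and leaves a diene: what does the calculation say about the Z-alkene and the E-alkene it can give?

Tutor: How high is the barrier on each of those two paths, counted from the one ketone they share? We will work up to that from the drawing, one step at a time. The reactant is `C[C@H:1]1[CH:3]=[C:4](c2ccncc2)[CH2:5][C:6]1=[O:2]`. Walk round its five-membered ring. C1 carries the methyl group and a hydrogen, and it is bonded to C3 and to C6. C3 is double-bonded to C4. C4 carries the pyridine ring and is bonded to C5, a methylene group. C5 closes the ring at C6, the carbonyl carbon, with O2 double-bonded to it.

Now write out the whole change, here for the Z-alkene: `C[C@H:1]1[CH:3]=[C:4](c2ccncc2)[CH2:5][C:6]1=[O:2]>>C/[CH:1]=[CH:3]\[C:4](c1ccncc1)=[CH2:5].[C-:6]#[O+:2]`. Read the labels from left to right. C1-C6 breaks and C5-C6 breaks, and C6 leaves with O2 as `[C-]#[O+]`. C1-C3 rises to a double bond, C4-C5 rises to a double bond, and C3-C4 drops to a single bond. The atoms C1, C3, C4 and C5 remain as a diene chain, with the pyridine ring on C4.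

Student: Then where do the two paths part?

Tutor: At the new double bond, C1-C3. Both paths break and reorganise the very same bonds, and the difference is one of geometry. The methyl group on C1 and the atom C4 on C3 can end up on the same side of that double bond, giving the Z-alkene `C=C(/C=C\C)c1ccncc1`. They can also end up on opposite sides, giving the E-alkene `C=C(/C=C/C)c1ccncc1`. That leaves three open questions. What barrier does each path have? Do the two breaking bonds go evenly at each transition state? And where does each product stand relative to the ketone?

Take the barriers now, and begin with the convention: what follows is electronic energy at ωB97M-V/def2-TZVP on geometries from B3LYP-D3(BJ)/def2-SVP in the gas phase wherever nothing else is named, with each barrier counted from the reactant at its lowest located minimum. With the two transition states located, from the Z-alkene path to the E-alkene path the barrier in electronic energy above the reactant at its lowest located minimum at ωB97M-V/def2-TZVP//B3LYP-D3(BJ)/def2-SVP in the gas phase goes down by 5.5 kcal/mol, from 60.3 kcal/mol to 54.8 kcal/mol. The E-alkene path is favoured over the Z-alkene path, of the paths computed.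

Student: What do the transition states themselves look like?

Tutor: Look at the two breaking bonds, and for these bond orders are Wiberg bond orders in the IAO basis and charges are IAO charges, at B3LYP-D3(BJ)/def2-SVP. On the path to the Z-alkene, the optimised structure tells us that C5-C6 and C1-C6 are about equally far along at the Z-alkene transition state. Now place the two saddle points beside each other: the synchronicity at the E-alkene transition state, 0.93, is smaller than that at the Z-alkene transition state, 1.00. For the remaining features of the two structures, the two paths are about the same in the mean share of their change in bond order that the two breaking bonds have made, the charge on C1, the charge on C5 and the charge on C6, all at the transition state.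

Next, the two ends of the reaction, ketone against separated products. In the calculation, the reaction energy in electronic energy between the separate, relaxed molecules of the two sides at ωB97M-V/def2-TZVP//B3LYP-D3(BJ)/def2-SVP in the gas phase on the Z-alkene path, 27.2 kcal/mol, is higher than that on the E-alkene path, 24.7 kcal/mol.

One comparison remains, and it lets you judge for yourself how far the gap hangs on the method: the barrier in electronic energy above the reactant at its lowest located minimum at B3LYP-D3(BJ)/def2-SVP in the gas phase on the Z-alkene path, 57.8 kcal/mol, is higher than that on the E-alkene path, 52.6 kcal/mol.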